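Let us put the step on the board and read it slowly: `OC([C@@]1(CC[C@@H]([N:1]1CCC[CH2:6][Br:5])c1ccc(C)cc1)[C@H]([C@@H](N)C(=O)O)O)=O>>N[C@H]([C@H](O)[C@]1(C(=O)O)[N+:1]2([C@H](CC1)c1ccc(C)cc1)CCC[CH2:6]2)C(O)=O.[Br-:5]`. The forecaster thought of charge before anything else, and it reasoned that a neutral molecule going over to a separated cation and anion would have nothing around it to ease the growing charges. To the forecaster this separation of charge was the main source of the barrier.

The drawing shows a displacement of bromide by an amine of the same chain, which closes a ring. We can read the drawing together. The drawn reactant holds one five-membered ring, and the drawn product holds two. N1 carries a chain of four carbons, and the terminal carbon of that chain, C6, bears Br5. Two bonds change: N1-C6 forms and C6-Br5 breaks. On the right N1 bears the positive charge, and bromide stands apart as an anion.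

Before any number, we stay with the forecast a little longer. The forecaster reasoned that the tether would spare the cost of approach, but it argued that the bent arrangement of N1, C6 and Br5 would add some cost. It reasoned that the substituted carbons beside N1 would push back on the forming bond. The forecaster expected help from the hydroxyl, acid and amino groups near the departing bromide. Bromide should leave readily and C6 should be open to attack. The forecaster concluded that the barrier should come out somewhat under that of an untethered case. It expected C6-Br5 to be stretched strongly at the transition state. It expected N1-C6 to be nearly formed but long at the transition state, because the nitrogen's neighbours and the bent geometry should keep it from closing.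

Now we turn to the calculation. A neural network potential named OrbMol v2 yielded the structures and energies. For everything that comes next, the scale is gas-phase electronic energy, from the path's first minimum, except where stated. How high is the climb? We find a barrier that comes to 31.7 kcal/mol. The blind guess of 25.0 kcal/mol for the barrier lies 6.7 kcal/mol under the calculated value. Beside it we write a 16.5 kcal/mol reaction energy from the first minimum to the last, the products staying together as an ion pair. The path began from a single starting conformer.

What do the two changing bonds look like at the saddle point? GFN2-xTB yielded the bond orders, of Wiberg's kind. The computation shows C6-Br5 with a bond order of 0.49 in the transition state, and we set next to it N1-C6 with a bond order of 0.38.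

Let us take the lengths, beginning with the breaking bond, which shows C6-Br5 at 1.96 Å at the start of the path and C6-Br5 at 2.59 Å at the transition state. The forecast of 2.60 Å for C6-Br5 is 0.01 Å longer than the calculated value. The forming bond we write up as N1-C6 at 1.52 Å at the product end of the path and N1-C6 at 1.98 Å at the saddle point. The guess of 2.05 Å for N1-C6 is 0.07 Å longer than the calculated value. The potential was fitted to ωB97M-V with def2-TZVPD. The uphill reaction energy belongs to the gas phase. A polar solvent stabilises the ammonium and bromide ions, and there such a ring closure runs downhill.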